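In `CCC[c:6]1[n:4][n:7][n:2](-c2ccccc2)[n:1]1>>CCC[C:6]#[N+:1][N-:2]c1ccccc1.[N:4]#[N:7]`, a propyl group sits on the ring carbon C6 and a phenyl group on the ring nitrogen N2. The step drawn here, read from left to right, is a loss of dinitrogen from a 2,5-disubstituted tetrazole to a nitrile imine. The reactant `CCC[c:6]1[n:4][n:7][n:2](-c2ccccc2)[n:1]1` is a neutral five-membered ring of one carbon and four nitrogen atoms, joined in the sequence C6, N4, N7, N2, N1 and back to C6. N1 and N4 flank C6, and neither of these two nitrogens carries a substituent. N1 and N7 flank N2, so N2 is bonded to two ring nitrogens and to a carbon of the phenyl ring. N4 and N7 are the adjacent pair of ring nitrogens that bear no group, and each of them is tied to one substituted ring atom: N4 to C6, N7 to N2. Of the five ring bonds, two break and two change order. The two that break are C6-N4 and N2-N7, the two links between that pair and the rest of the ring, so the ring opens at two places and one molecule gives two. Neither the propyl group nor the phenyl group takes part in a bond that changes. The pair N4 and N7 becomes dinitrogen `[N:4]#[N:7]`, drawn with a triple bond N7-N4. The other three ring atoms become the open chain of the nitrile imine `CCC[C:6]#[N+:1][N-:2]c1ccccc1`, which is new in its triple bond C6-N1 and in its formal charges: N1 bears a positive charge, and N2, still carrying the phenyl group, a negative one, while C6 carries the propyl group at the other end of the chain.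

In this class one molecule passes through the saddle point; level, geometries and harmonic frequencies: B3LYP-D3(BJ)/def2-SVP; an ideal gas, 298.15 K, 1 atm; barriers count from the reactant at its lowest located minimum. Added here are the changes in zero-point energy and thermal enthalpy and the entropy term, which is minus the temperature times the change in entropy. This reaction's barrier: 38.7 kcal/mol in electronic energy, 34.6 kcal/mol in free energy; the correction is -4.1 kcal/mol. The entropy term alone comes to -1.2 kcal/mol: a single molecule keeps its translation and nearly all its rotation on the way to the saddle point. 197 reactions counted for the class: a median correction of -4.7 kcal/mol, four in five between -5.0 kcal/mol and -4.1 kcal/mol; here it lies at the upper end of that range. For a further reaction of the class: its electronic barrier less 4.7 kcal/mol, margin 0.6 kcal/mol: enough in at least four of five counted reactions. Here: 34.0 kcal/mol with the median correction, 34.6 kcal/mol by the calculation: 0.6 kcal/mol apart, inside the margin.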